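Take the reaction as drawn, `C=N[O:9][CH2:4][O:3][C:1](=C)N>>[O:3]=[CH2:4].C=N[O:9][C:1](=C)N`, and read off the groups at the reacting atoms. What do you find on the left? One open-chain molecule. C1 bears an amino group and a double bond to a methylene end. C4 is a methylene carbon with an oxygen on each side, O3 and O9. O3 links C4 to C1. O9 has a nitrogen as its other neighbour, and that nitrogen carries a double bond to a terminal methylene group. A carbon-oxygen bond forms, two carbon-oxygen bonds break and a carbon-oxygen single bond becomes a double bond: this step and the other members of its class, steps that start from one molecule, taken from two public data sets and computed anew, share this pattern of bonds. Of a structure only the changing bonds, and which of them have an atom in common, decide on membership; 10 non-hydrogen atoms is the largest member's size. Now name the changes on your own drawing. Where does O9 find its new partner? On C1: the C1-O9 bond forms. Which bonds are lost in the same step? C1-O3 breaks and C4-O9 breaks, while C4-O3 rises to a double bond. Where do these four bonds lie? They all join atoms of one set, and at the saddle point C1, O3, C4 and O9 form a ring of four atoms. What is new on the right? Two molecules: formaldehyde, with O3 double-bonded to C4, and a second product in which C1 carries O9 directly. One level throughout, B3LYP-D3(BJ)/def2-SVP, gas phase, geometries and harmonic frequencies included; in this class one molecule passes through the saddle point; each barrier is taken from the minimum at the reactant end of the path. Zero-point energy is what a molecule's vibrations keep at absolute zero; a barrier takes in its change from starting point to saddle point. This step's barrier is 67.5 kcal/mol in electronic energy and 63.9 kcal/mol with zero-point energy: a correction of -3.6 kcal/mol. 110 of this class's steps give a median correction of -2.7 kcal/mol; their middle four fifths span -3.4 kcal/mol to -1.6 kcal/mol; the step told here lies under that range. For a further step of the class: its electronic barrier less 2.7 kcal/mol, margin 1.1 kcal/mol: enough in at least four of five counted steps. Here: 67.5 kcal/mol less 2.7 kcal/mol leaves 64.8 kcal/mol, against 63.9 kcal/mol computed: 0.9 kcal/mol apart, inside the margin; the margin is the longer of that range's two sides from the median, so a step beyond the end nearer the median can still lie inside it.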